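Let us start at the reactant end, with everything still as drawn. On the left of the board we have the imine `C/[N:8]=[CH:6]/C`, and beside it ethanol, `[OH:9][CH2:7][CH3:2]`. On the right we want `[O:9]=[CH2:7]` and `C[NH:8][CH:6](C)[CH3:2]`.

We read off what must happen. In ethanol, H9 sits on O9, O9 sits on C7, and C7 carries the methyl carbon C2. In the imine, N8 is doubly bonded to C6. In the amine, the former H9 is on N8 and the methyl carbon C2 is on C6. So O9-H9 breaks and H9-N8 forms, which moves the hydrogen across. C7-C2 breaks and C2-C6 forms, which moves the methyl group across. What remains of the alcohol is formaldehyde, where C7-O9 rises to a double bond, and in the amine C6-N8 drops to a single bond. If we walk around the reacting atoms, H9, O9, C7, C2, C6, N8 and back to H9, we close a ring of six atoms at the transition state.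

Now the open questions. Where on the path does the transition state lie? How high is it? Do the hydrogen and the methyl group travel together, or one after the other? And does the path run through in one go?

Before we read any bond order we fix the convention: the bond orders are of Wiberg's kind, in the IAO basis. For the energies, the level is B3LYP-D3(BJ)/def2-SVP in the gas phase and the energies are given in electronic energy, unless something else is named; a barrier is counted from the complex of the two partners.

We walk up to the top of the path and look at all four bonds of the two transfers there, the pair around H9 and the pair around C2. In the calculation, at 49% of the stretch of the path in which the bonds change the electronic energy at B3LYP-D3(BJ)/def2-SVP in the gas phase is 68.0 kcal/mol above the complex of the two partners, with C2-C6 at 2.37 Å (bond order 0.29), H9-N8 at 1.06 Å (0.72), C7-C2 at 2.15 Å (0.48), O9-H9 at 1.54 Å (0.16). On the place of the saddle point, the transition state lies at 49% of the stretch of the path in which the bonds change. Counted by the bonds themselves, judged by how far the bond changes have come, the transition state is late.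

That point gives us the height too. The climb along this path is a barrier in electronic energy above the complex of the two partners at B3LYP-D3(BJ)/def2-SVP in the gas phase that comes to 68.0 kcal/mol. On the same geometries the second method gives a barrier in electronic energy above the complex of the two partners at ωB97M-V/def2-TZVP//B3LYP-D3(BJ)/def2-SVP in the gas phase that comes to 72.6 kcal/mol.

Next we go past the top, toward the products, and keep our eyes on the methyl carbon C2, between C7 and C6. How do its two distances stand there, and what is left to do around H9? The computed path shows that at 74% of the stretch of the path in which the bonds change the electronic energy at B3LYP-D3(BJ)/def2-SVP in the gas phase is 58.1 kcal/mol above the complex of the two partners, with C2-C6 at 2.12 Å (bond order 0.65), H9-N8 at 1.02 Å (0.83), C7-C2 at 2.40 Å (0.16), O9-H9 at 1.78 Å (0.06).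

What about the shape of the whole journey? Here the path has a single stage.

That leaves the sequence of the two transfers. For the hydrogen against the new carbon-carbon bond, along the path C2-C6 lags behind H9-N8, and along the path C2-C6 lags behind O9-H9. Within the methyl transfer itself, along the path C7-C2 changes before C2-C6.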